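Which groups sit on or next to the reacting atoms in `Cl[C:4]1=[CH:2]C[CH:8]=[CH:6]1.C1CC[C:7](=[S:1])CC1>>Cl[C:4]1=[CH:6][C@H:8]2C[C@@H:2]1[C:7]1(CCCCC1)[S:1]2`?

The step drawn here, read from left to right, is a hetero-Diels-Alder reaction of a diene with a thiocarbonyl compound.

In the diene `Cl[C:4]1=[CH:2]C[CH:8]=[CH:6]1`, a five-membered ring, the diene ends are C2 and C8. Each is a ring carbon with one hydrogen, and the ring's methylene group links the two. A chlorine atom sits on C4, the inner diene carbon next to C2, while C6, the inner carbon next to C8, bears a hydrogen.

What does the second molecule bring? In `[S:1]=[C:7]1CCCCC1`, C7 carries a double bond to S1 and belongs to a six-membered carbon ring. Two methylene groups of that ring are bonded to C7, and S1 bears nothing further.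

Which bonds are new? Two bonds form: C2-C7 joins the chlorine-side diene end to the thiocarbonyl carbon, and C8-S1 joins the other diene end to sulfur.

What becomes of the drawn double bonds? C2-C4, C6-C8 and C7-S1 each drop to a single bond, and C4-C6 rises to a double bond.

What is new in `Cl[C:4]1=[CH:6][C@H:8]2C[C@@H:2]1[C:7]1(CCCCC1)[S:1]2`? A six-membered ring of C2, C4, C6, C8, S1 and C7 has closed, with the methylene group bridging C2 and C8. C2 now bears C7, C8 bears S1, and C7 is shared by the new ring and the cyclohexane ring.

Both barriers start from the separated molecules; B3LYP-D3(BJ)/def2-SVP is the level of geometries, harmonic frequencies and energies alike; the gases are ideal, 1 atm each, 298.15 K; in this class two molecules meet at the saddle point. A free energy of activation holds more than the electronic barrier: the changes in zero-point energy and thermal enthalpy, and the entropy change times minus the temperature. +15.6 kcal/mol: that is the correction of this step, whose barrier is 2.1 kcal/mol in electronic energy and 17.7 kcal/mol in free energy. Taken alone the entropy term amounts to +14.5 kcal/mol; joining two freely moving molecules into one unit at the saddle point trades translation and rotation for vibration. 148 steps counted for the class: a median correction of +14.7 kcal/mol, four in five between +13.8 kcal/mol and +15.8 kcal/mol; this step's correction lies inside that range. The rule to carry over: electronic barrier plus 14.7 kcal/mol gives the barrier in free energy, within 1.1 kcal/mol for at least four in five counted steps. Applied here the rule yields 16.8 kcal/mol, the calculation 17.7 kcal/mol; that leaves 0.9 kcal/mol, which is inside the margin.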